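Student: Can you walk me along the path from these two reactants to the ring?

Tutor: Gladly, and we begin with what the drawing itself tells us. One partner is `C=C/[CH:5]=[N+:6](/C)[O-:1]`. Its carbon C5 carries a vinyl group and one hydrogen, and it is joined by a double bond to N6. N6 carries a methyl group and O1, with a formal plus charge on N6 and a formal minus charge on O1. The other partner is `CS(=O)(=O)[C:3]#[N:4]`. Its carbon C3 carries the methylsulfonyl group and is joined by a triple bond to N4, and N4 carries no other group.

Written as a whole, the step is `C=C/[CH:5]=[N+:6](/C)[O-:1].CS(=O)(=O)[C:3]#[N:4]>>C=C[C@H:5]1[N:6](C)[O:1][C:3](S(C)(=O)=O)=[N:4]1`. As drawn, from left to right, this step is a 1,3-dipolar cycloaddition of a nitrone to a nitrile.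

Now read the two sides against each other. C5-N4 forms and O1-C3 forms, so two new bonds join the partners. C5-N6 drops to a single bond. N4-C3 is drawn triple on the left and double on the right. The formal charges on N6 and O1 are gone on the right. The product `C=C[C@@H:5]1[N:4]=[C:3](S(C)(=O)=O)[O:1][N:6]1C` holds a five-membered ring. Going round it, one meets C5, N6, O1, C3 and N4. The vinyl group is still on C5, the methylsulfonyl group is still on C3, and the methyl group is still on N6.

That is what the drawing can tell us, and for the path itself we turn to the calculation. What follows is electronic energy at B3LYP-D3(BJ)/def2-SVP in the gas phase wherever nothing else is named, with each barrier counted from the complex of the two partners. By bond order is meant the Wiberg bond order in the IAO basis, by charge the IAO charge.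

Take the atom pairs C5 and N4, and O1 and C3, and keep your eye on them. At 24% of the stretch of the path in which the bonds change the electronic energy at B3LYP-D3(BJ)/def2-SVP in the gas phase is 9.2 kcal/mol above the complex of the two partners, with C5-N4 at 2.51 Å (bond order 0.08), O1-C3 at 2.12 Å (0.19).

Where does the transition state lie? The transition state lies at 55% of the stretch of the path in which the bonds change.

How far have the two forming bonds come there? The two forming bonds have made 42% of their change in bond order at the transition state, on average: by that measure (under 40% early, over 60% late) it is central; where it lies on the way, in per cent of the stretch, is another measure. Along the path the bonds change in one stage.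

Look again at the pairs C5 and N4, and O1 and C3. At 55% of the stretch of the path in which the bonds change the electronic energy at B3LYP-D3(BJ)/def2-SVP in the gas phase is 17.6 kcal/mol above the complex of the two partners, with C5-N4 at 2.18 Å (bond order 0.32), O1-C3 at 1.70 Å (0.56).

At 55% of that stretch the path is not yet at its end: the energy there lies 26.9 kcal/mol above the minimum at the product end of the path. The step has a reaction energy in electronic energy between the minima at the two ends of the path at B3LYP-D3(BJ)/def2-SVP in the gas phase that comes to -9.3 kcal/mol.

And how high is the climb for this step? The climb comes out as a barrier in electronic energy above the complex of the two partners at B3LYP-D3(BJ)/def2-SVP in the gas phase that comes to 17.6 kcal/mol. Right beside it stands a barrier in electronic energy above the complex of the two partners at ωB97M-V/def2-TZVP//B3LYP-D3(BJ)/def2-SVP in the gas phase that comes to 17.2 kcal/mol.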